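Read from the structures as drawn, the diene `[CH2:1]=[CH:2][C:4](=[CH2:3])Cl` carries a chlorine on C4, one of its two inner carbons, while C1 and C3 are unsubstituted methylene ends. Its partner `O=C1C=CC(=O)[C:6](Cl)=[CH:9]1` is a six-membered ring with two carbonyl groups; the reacting pair C6 and C9 each sits next to one of them, and C6 bears a chlorine as well. In the product `O=C1C=CC(=O)[C@@:6]2(Cl)[CH2:1][CH:2]=[C:4](Cl)[CH2:3][C@@H:9]12` C1-C6 forms and C3-C9 forms, C2-C4 rises to a double bond, C1-C2, C3-C4 and C6-C9 drop to single bonds, and C6 ends up bonded to four non-hydrogen neighbours. The reacting atoms form a ring of six atoms at the transition state, which is endo.

The forecaster reasoned that the two carbonyl groups and the chlorine on C6 pull electron density from the reacting double bond. It thought that the chlorine on C4 leaves the diene only a middling donor, so that the pairing would be polarized less than with an alkoxy or amino diene. The forecaster argued that building a fully substituted carbon at C6 should push the barrier above that of a plain quinone addition. For the reaction energy, the forecaster assumed that trading two pi bonds for two sigma bonds would release much energy, and it thought that the loss of the quinone conjugation would temper this.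

A convention is needed at this point: energies are given in electronic energy at ωB97M-V/def2-TZVP//B3LYP-D3(BJ)/def2-SVP in the gas phase, unless something else is named, and a barrier is counted from the separated molecules. The calculation finds a barrier of 14.8 kcal/mol in electronic energy above the separated molecules at ωB97M-V/def2-TZVP//B3LYP-D3(BJ)/def2-SVP in the gas phase. The blind forecast of 19.0 kcal/mol for the barrier in electronic energy above the separated molecules at ωB97M-V/def2-TZVP//B3LYP-D3(BJ)/def2-SVP in the gas phase lies 4.2 kcal/mol over the calculated value. The products' side lies at a reaction energy of -46.2 kcal/mol in electronic energy between the separate, relaxed molecules of the two sides at ωB97M-V/def2-TZVP//B3LYP-D3(BJ)/def2-SVP in the gas phase. On that quantity, the blind forecast of -36.0 kcal/mol for the reaction energy in electronic energy between the separate, relaxed molecules of the two sides at ωB97M-V/def2-TZVP//B3LYP-D3(BJ)/def2-SVP in the gas phase lies 10.2 kcal/mol over the calculated value.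

The same saddle point can be quoted in other kinds of energy. With vibrations included, going from electronic energy to electronic energy with zero-point energy at B3LYP-D3(BJ)/def2-SVP in the gas phase raises the barrier, counted from the separated molecules, by 1.4 kcal/mol. One step on, going from electronic energy to enthalpy at B3LYP-D3(BJ)/def2-SVP in the gas phase moves the barrier, counted from the separated molecules, by 0.8 kcal/mol, which counts as about the same. The free energy is another matter: going from electronic energy to free energy (harmonic, 1 atm) at B3LYP-D3(BJ)/def2-SVP in the gas phase raises the barrier, counted from the separated molecules, by 15.2 kcal/mol. With the other treatment of low modes, the optimised structures yield a barrier of 30.5 kcal/mol in free energy (low modes after Grimme, 1 atm) above the separated molecules at ωB97M-V/def2-TZVP//B3LYP-D3(BJ)/def2-SVP in the gas phase. The standard state of a free energy for dissolved species is a fixed concentration of one mole per litre for each species, in place of a fixed gas pressure. Referred to that state, the computed value is a barrier of 28.6 kcal/mol in free energy (low modes after Grimme, 1 M) above the separated molecules at ωB97M-V/def2-TZVP//B3LYP-D3(BJ)/def2-SVP in the gas phase.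

Next comes the level of theory: on the geometries optimised at B3LYP-D3(BJ)/def2-SVP, the saddle point's and those of the minima on both sides, the barrier in electronic energy above the separated molecules in the gas phase comes to 7.6 kcal/mol at B3LYP-D3(BJ)/def2-SVP, 9.1 kcal/mol at PBE0-D3(BJ)/def2-TZVP, 16.7 kcal/mol at ωB97X-D/def2-TZVP and 14.8 kcal/mol at ωB97M-V/def2-TZVP. Against the geometry's own level, in electronic energy in the gas phase, the change from B3LYP-D3(BJ)/def2-SVP to PBE0-D3(BJ)/def2-TZVP//B3LYP-D3(BJ)/def2-SVP raises the barrier, counted from the separated molecules, by 1.6 kcal/mol, and in electronic energy in the gas phase, the change from B3LYP-D3(BJ)/def2-SVP to ωB97X-D/def2-TZVP//B3LYP-D3(BJ)/def2-SVP raises the barrier, counted from the separated molecules, by 9.1 kcal/mol. The continuum models come at the end. For acetonitrile, going from the gas phase to a conductor-like polarizable continuum model of acetonitrile at B3LYP-D3(BJ)/def2-SVP, in electronic energy, lowers the barrier, counted from the separated molecules, by 1.2 kcal/mol, whereas going from the gas phase to the SMD (solvation model based on density) continuum model of acetonitrile at B3LYP-D3(BJ)/def2-SVP, in electronic energy, moves the barrier, counted from the separated molecules, by 1.0 kcal/mol, which counts as about the same. For toluene, going from the gas phase to a conductor-like polarizable continuum model of toluene at B3LYP-D3(BJ)/def2-SVP, in electronic energy, moves the barrier, counted from the separated molecules, by 0.6 kcal/mol, which counts as about the same, and going from the gas phase to the SMD (solvation model based on density) continuum model of toluene at B3LYP-D3(BJ)/def2-SVP, in electronic energy, moves the barrier, counted from the separated molecules, by 0.2 kcal/mol, which counts as about the same.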